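Notes to self on the proton shift in `C[NH:8][C@H:4](C#N)CO`. At the saddle point the reacting atoms C4, H4 and N8 form a ring of three atoms. That ring is all there is to the step. H4 starts on C4, the carbon that also carries the cyano group and the hydroxymethyl group, and N8 is the methylamino nitrogen bonded directly to C4. C4-H4 breaks and N8-H4 forms in the same step. With labels it reads `C[NH:8][C@H:4](C#N)CO>>C[NH2+:8][C-:4](C#N)CO`.

Reading the product `C[NH2+:8][C-:4](C#N)CO` as drawn: N8 now holds two hydrogens and a formal positive charge, and C4 has a formal negative charge next to it. The skeleton is unchanged; only the place of H4 differs.

Questions to keep open. How high is the barrier for moving H4 across one bond? How does the number move when the level changes while the structures stay those of the one optimisation? What does the dispersion term do to it?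

Convention for everything below: the level is B3LYP-D3(BJ)/def2-SVP in the gas phase and the energies are given in electronic energy, unless something else is named; a barrier is counted from the minimum at the reactant end of the path.

For the geometry's own level the calculation gives a 61.1 kcal/mol barrier in electronic energy above the minimum at the reactant end of the path at B3LYP-D3(BJ)/def2-SVP in the gas phase. The energy change of the step comes out as a reaction energy of 33.6 kcal/mol in electronic energy between the minima at the two ends of the path at B3LYP-D3(BJ)/def2-SVP in the gas phase.

Now the same hybrid with the dispersion term taken off. The calculation gives a 60.8 kcal/mol barrier in electronic energy above the minimum at the reactant end of the path at B3LYP/def2-SVP//B3LYP-D3(BJ)/def2-SVP in the gas phase. On that term itself: at B3LYP-D3(BJ)/def2-SVP, in electronic energy, the D3(BJ) dispersion term moves the barrier, counted from the minimum at the reactant end of the path, by 0.3 kcal/mol, which counts as about the same. For the ends of the path the calculation gives a reaction energy of 33.9 kcal/mol in electronic energy between the minima at the two ends of the path at B3LYP/def2-SVP//B3LYP-D3(BJ)/def2-SVP in the gas phase.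

Now come the two single-point levels with the other basis set. The calculation gives a 64.0 kcal/mol barrier in electronic energy above the minimum at the reactant end of the path at M06-2X/def2-TZVP//B3LYP-D3(BJ)/def2-SVP in the gas phase. As a shift, going from B3LYP-D3(BJ)/def2-SVP to M06-2X/def2-TZVP//B3LYP-D3(BJ)/def2-SVP, in electronic energy in the gas phase, raises the barrier, counted from the minimum at the reactant end of the path, by 2.9 kcal/mol. Alongside it stands a reaction energy of 35.6 kcal/mol in electronic energy between the minima at the two ends of the path at M06-2X/def2-TZVP//B3LYP-D3(BJ)/def2-SVP in the gas phase.

Then the remaining level. The calculation gives a 64.1 kcal/mol barrier in electronic energy above the minimum at the reactant end of the path at ωB97M-V/def2-TZVP//B3LYP-D3(BJ)/def2-SVP in the gas phase. The step itself comes out with a reaction energy of 35.8 kcal/mol in electronic energy between the minima at the two ends of the path at ωB97M-V/def2-TZVP//B3LYP-D3(BJ)/def2-SVP in the gas phase. As a shift, going from B3LYP-D3(BJ)/def2-SVP to ωB97M-V/def2-TZVP//B3LYP-D3(BJ)/def2-SVP, in electronic energy in the gas phase, raises the barrier, counted from the minimum at the reactant end of the path, by 3.0 kcal/mol.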